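On seeing the two structures, the forecaster thought of a single ring closure with two new sigma bonds and none lost outright. What does the drawing itself allow? Partner A is `N#C[C:6]#[N+:1][O-:7]`, which bears N1, C6 and O7, and partner B is `CO/[CH:5]=[CH:2]/C#N`, which bears C2 and C5. In the product `CO[C@H:5]1[O:7][N:1]=[C:6](C#N)[C@@H:2]1C#N` a ring of five atoms is drawn, and C5 carries the methoxy group while C2 and C6 each carry a cyano group. C6-C2 forms and O7-C5 forms.

The forecaster reasoned that the methoxy group on C5 pushes electron density toward C2 while the cyano group on C2 pulls. To the forecaster, C2 was the nucleophilic carbon of the alkene and C5 the electrophilic one. It reasoned that the cyano group on C6 makes that carbon strongly electrophilic, so that the main flow of electrons would run from C2 into C6. The forecaster expected the carbon-carbon contact to be the tighter of the two and the oxygen-carbon contact to stay the longer one. It thought that the two partners are activated in complementary ways, so the barrier should not be a large one for a cycloaddition. The forecaster assumed that the cost above the complex would come mostly from the loss of relative motion as the fragments lock into the ring. With both new bonds still long and the reactants hardly deformed, the saddle point should come early on the path.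

How much of this can be tested? The geometry comes before anything else. How long is the carbon-carbon contact where the energy peaks? The optimised saddle point has C6-C2 at 2.21 Å at the transition state. On this distance, the forecast of 2.15 Å for C6-C2 came out 0.06 Å too short, which counts as a hit. And the contact from oxygen? The same structure shows O7-C5 at 2.39 Å. The forecast of 2.50 Å for O7-C5 came out 0.11 Å too long, which counts as a hit.

A distance alone says nothing about how much bonding is there, and a measure of bonding has to be agreed on: by bond order is meant the Wiberg bond order in the IAO basis, by charge the IAO charge, at B3LYP-D3(BJ)/def2-SVP. By that measure, C6-C2 stands at 30% of its change in bond order at the transition state, and O7-C5 stands at 19% of its change in bond order. Averaging is the next thing to ask for: on average the two forming bonds stand at 25% of their change in bond order. Where on the path does that put the saddle point? The blind forecast that the transition state would be early holds: the saddle point is early.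

What do the partners pay to reach this shape? An energy needs its convention stated beforehand: unless something else is named, an energy here is a free energy (low modes after Grimme, 1 M) at ωB97M-V/def2-TZVP on geometries from B3LYP-D3(BJ)/def2-SVP in the gas phase, and a barrier is counted from the complex of the two partners. Bending the molecules is found to take 21.2 kcal/mol of electronic energy to distort partner A into its transition-state shape at B3LYP-D3(BJ)/def2-SVP in the gas phase. The other molecule needs 6.4 kcal/mol of electronic energy to distort partner B into its transition-state shape at B3LYP-D3(BJ)/def2-SVP in the gas phase. Against these costs stands an electronic interaction energy of -16.8 kcal/mol between the two distorted partners at the transition state at B3LYP-D3(BJ)/def2-SVP in the gas phase.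

How high, then, is the barrier, and how much does the answer depend on the method? Across the methods tried, on the geometries optimised at B3LYP-D3(BJ)/def2-SVP, the saddle point's and those of the minima on both sides, the barrier in free energy (low modes after Grimme, 1 M) above the complex of the two partners in the gas phase comes to 17.3 kcal/mol at B3LYP-D3(BJ)/def2-SVP, 18.6 kcal/mol at B3LYP/6-31G(d), 19.7 kcal/mol at ωB97X-D/6-311+G(d,p), 20.0 kcal/mol at ωB97X-D/def2-SVP and 19.3 kcal/mol at ωB97M-V/def2-TZVP. At the first of these levels, the distortion and interaction energies imply that the cost above the complex is mostly electronic, so the guess that the loss of relative motion would dominate does not hold there. Regarding the height of the barrier, the blind forecast of 17.0 kcal/mol for the barrier in free energy (low modes after Grimme, 1 M) above the complex of the two partners at ωB97M-V/def2-TZVP//B3LYP-D3(BJ)/def2-SVP in the gas phase came out 2.3 kcal/mol too low.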